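`Clc1ccc([C:1](=[S:6])[O:9][c:4]2ccccc2)cc1`

Let us put the molecule on the board and read it group by group. C1 carries a chlorophenyl ring, with the chlorine para to C1, and that ring stays on C1 from left to right. In the reactant, C1 is also bonded to two heteroatoms: to S6 through a double bond and to O9 through a single bond. O9 in turn holds a phenyl ring, and C4 is the ring carbon bonded to O9. S6 carries nothing besides C1. The reaction as drawn, with the reacting atoms labelled, is `Clc1ccc([C:1](=[S:6])[O:9][c:4]2ccccc2)cc1>>Clc1ccc([C:1]([S:6][c:4]2ccccc2)=[O:9])cc1`.

As drawn, from left to right, this step is a 1,3 shift of an aryl group from oxygen to sulfur in O-aryl thiono compounds.

Now we compare the two sides atom by atom. On the right, C4 is bonded to S6, and O9 sits on C1 as a carbonyl oxygen. So C4 exchanges one neighbour for another: C4-S6 forms and C4-O9 breaks. In the same step, as drawn, O9-C1 rises to a double bond and C1-S6 drops to a single bond. Both S6 and O9 stay bonded to C1 on both sides of the arrow. The drawn change sits on four atoms, C1, S6, O9 and C4, and the two rings keep all their ring bonds.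

We fix our footing on the board: the setting, unless another is named: electronic energy, B3LYP-D3(BJ)/def2-SVP, the gas phase, with a barrier measured from the minimum at the reactant end of the path. For the bonds, charges are IAO charges and bond orders are Wiberg bond orders in the IAO basis.

Now we walk the path from the reactant end, and the atoms to watch are C4, S6 and O9. 1% into the stretch of the path in which the bonds change, the electronic energy at B3LYP-D3(BJ)/def2-SVP in the gas phase stands at 16.9 kcal/mol above the minimum at the reactant end of the path; C4-S6 is 2.59 Å long (bond order 0.06), C4-O9 is 1.46 Å long (0.90).

The two labels we keep in view at the top of the path are C4-O9 and C4-S6. How far have these two bonds changed in bond order at the transition state? The two forming and breaking bonds have made 54% of their change in bond order at the transition state, on average: by that measure (under 40% early, over 60% late) it is central; where it lies on the way, in per cent of the stretch, is another measure. And where does it lie along the stretch? The transition state lies at 49% of the stretch of the path in which the bonds change. How high is it? The calculation finds a barrier of 42.1 kcal/mol at B3LYP-D3(BJ)/def2-SVP in the gas phase, in electronic energy, above the minimum at the reactant end of the path. Beside that stands a barrier of 43.5 kcal/mol at ωB97M-V/def2-TZVP//B3LYP-D3(BJ)/def2-SVP in the gas phase, in electronic energy, above the minimum at the reactant end of the path. The path runs in one stage.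

We pass the transition state and look again at C4 with S6 and O9. 96% into the stretch of the path in which the bonds change, the electronic energy at B3LYP-D3(BJ)/def2-SVP in the gas phase stands at 16.3 kcal/mol above the minimum at the reactant end of the path; C4-S6 is 1.98 Å long (bond order 0.94), C4-O9 is 2.27 Å long (0.04).

Note that the point at 96% of that stretch is not the path's end: its energy stands 25.3 kcal/mol above the minimum at the product end of the path. The calculation gives a reaction energy of -9.0 kcal/mol at B3LYP-D3(BJ)/def2-SVP in the gas phase, in electronic energy, between the minima at the two ends of the path.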